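`Cl[C:6]#[N+:2][O-:5].O=C1C=CC(=O)[CH:8]=[C:7]1F>>O=C1C=CC(=O)[C@H:8]2[C:6](Cl)=[N:2][O:5][C@@:7]12F`

`Cl[C:6]#[N+:2][O-:5].O=C1C=CC(=O)[CH:8]=[C:7]1Cl>>O=C1C=CC(=O)[C@@H:8]2[C:6](Cl)=[N:2][O:5][C@:7]12Cl`

The pair shown is made of two reactions of a single class: from left to right as drawn, a 1,3-dipolar cycloaddition of a nitrile oxide to an alkene each time.

The fluoro member and the chloro member share one left-hand molecule, the nitrile oxide: a chain of C6, N2 and O5 with a chlorine on C6, a triple bond C6-N2, a formal positive charge on N2 and a formal negative charge on O5. Its partner on the left-hand side is in each case a six-membered ring with two carbonyl groups and two carbon-carbon double bonds, one of which is C8-C7, with a hydrogen on C8. The right-hand side of each reaction is a single molecule, in which a new five-membered ring of C6, N2, O5, C7 and C8 is fused to the six-membered ring along C8-C7. Two bonds form: C6-C8 joins the carbon of the nitrile oxide to C8, and O5-C7 joins its oxygen to C7. C8-C7 drops to a single bond, C6-N2 is a double bond on the right-hand side, and the two formal charges are gone. The one group changed is the halogen on C7: fluorine in the fluoro member, chlorine in the chloro member. On both sides it sits directly on C7, an atom whose bonds change.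

Structures are not part of the comparison: reactants and products are those optimised at B3LYP-D3(BJ)/def2-SVP for both levels; gas phase and electronic energy are common to the four reaction energies; lower means more negative or less positive, and a lower member is named only where the two differ by more than 1.0 kcal/mol; one definition serves both members: right-hand side less left-hand side, taken between the separate, relaxed molecules of the two sides.

Taken at B3LYP-D3(BJ)/def2-SVP, the reaction energy is -48.1 kcal/mol in the fluoro member's case and -43.2 kcal/mol in the chloro member's; the fluoro member's reaction energy is the lower of the two, by 4.9 kcal/mol.

The fluoro member has a reaction energy of -56.8 kcal/mol at ωB97M-V/def2-TZVP, the chloro member one of -51.6 kcal/mol: the fluoro member is lower in reaction energy by 5.2 kcal/mol.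

The difference, the chloro member's reaction energy less the fluoro member's, is itself a reaction energy: that of a formal exchange, the chloro member's reaction run forwards and the fluoro member's run backwards.

On going from B3LYP-D3(BJ)/def2-SVP to ωB97M-V/def2-TZVP the reaction energy of the fluoro member shifts by -8.7 kcal/mol, the one of the chloro member by -8.4 kcal/mol; the difference reads +4.9 kcal/mol at B3LYP-D3(BJ)/def2-SVP and +5.2 kcal/mol at ωB97M-V/def2-TZVP and so changes by 0.3 kcal/mol.

The count for this class covers 865 pairs built from 961 reactions: 0.5 kcal/mol is the median size of a difference's change, 7.1 kcal/mol that of a reaction energy's shift; in eight pairs out of ten the change is 1.1 kcal/mol or less; a lower member is named at B3LYP-D3(BJ)/def2-SVP in 624 pairs; at ωB97M-V/def2-TZVP that member stays lower in 542, gives way in none, and the call is too close in 82; this pair is part of that count.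

Looking ahead to the next pair of this class, the difference at B3LYP-D3(BJ)/def2-SVP is kept as the estimate at ωB97M-V/def2-TZVP, with 1.1 kcal/mol either way covering eight cases out of ten; the lower member stays the lower in 542 of 624 pairs that can be ranked; single reaction energies are shifted at least twice as much, 7.1 kcal/mol against 0.5 kcal/mol in the median; the accuracy of either level is not what these counts test.

This pair's own difference changes by 0.3 kcal/mol between the two settings, within the rule's 1.1 kcal/mol; and the fluoro member keeps the lower reaction energy from B3LYP-D3(BJ)/def2-SVP to ωB97M-V/def2-TZVP.

How often such an estimate holds was counted on some computed cases of the class; for further cases it may hold less often.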